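Notes to self, working through this step from the structures.

At the reactant end of the path no bond has started to change, and the two molecules are `C[N-:2][N+:4]#[C:9]C(F)(F)F` and `C[C:8](CO)=[CH2:6]`. The other end of the path is `C[N:2]1[N:4]=[C:9](C(F)(F)F)[CH2:6][C@:8]1(C)CO`.

As drawn, from left to right, this step is a 1,3-dipolar cycloaddition of a nitrile imine to an alkene.

Nitrile imine: the reacting part is the chain N2, N4, C9. N2 carries the formal negative charge and one methyl group. N4 carries the formal positive charge and has no substituent of its own. It has a single bond to N2 and a triple bond to C9. C9 bears the trifluoromethyl group, so three fluorine atoms stand on the carbon next to this reacting atom.

Alkene: the double bond runs between C6 and C8. C6 is the methylene end, with two hydrogens and no other substituent. C8 carries no hydrogen; it bears a methyl group and a hydroxymethyl group, which places the hydroxyl oxygen two bonds from C8.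

Now the bond changes, atom by atom. Two bonds form. C9-C6 joins the carbon end of the nitrile imine to the methylene end of the alkene. N2-C8 joins the nitrogen end of the nitrile imine to the alkene carbon that bears the two groups. C6-C8 drops to a single bond. C9-N4 goes from the triple bond as drawn to a double bond. N2-N4 is drawn as a single bond on both sides. Nothing leaves: two molecules become one, and the drawn product has no formal charges.

Product: N2, N4, C9, C6 and C8 make up a ring of five atoms. N2 still has its methyl group. C9 still has its trifluoromethyl group and is double-bonded to N4. C6 is a ring methylene between C9 and C8. C8 is a stereocentre as drawn, with N2, C6, the methyl group and the hydroxymethyl group on it.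

Both C9-C6 and N2-C8 form in the same step, and at its saddle point the reacting atoms form a ring of five atoms.

How far a bond has come means the share that it has made of its change in Wiberg bond order between the path's two ends; energies are electronic, at B3LYP-D3(BJ)/def2-SVP, in the gas phase, counted from the complex of the two partners.

9.7 kcal/mol up to the saddle point, -62.5 kcal/mol from end to end of the path.

The saddle point in numbers: C9-C6 2.33 Å (bond order 0.24) and N2-C8 2.54 Å (bond order 0.16).

At the saddle point the two forming bonds have come 20% of their way on the mean; its class, 273 steps computed alike, has a median of 23%, with eight of ten from 19% to 26%: this step lies at the lower edge of that span, within a point of its end.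

Of these steps the half with a reaction energy of -56.0 kcal/mol or under has its saddle points at a median of 22%, the other half at 25%: in this class the bonds have come less far at the saddle points of the more downhill steps; this step is of the more downhill half.

Three classes, computed alike and ordered by their median reaction energies, each with that median and, behind it, the median of how far the bonds have come at its saddle points: this step's own class, 273 steps: -56.0 kcal/mol, 23%; 68 steps of the kind a [2+2] cycloaddition of two ketenes to a cyclobutane-1,3-dione: -27.8 kcal/mol, 39%; 90 steps of the kind a retro-Diels-Alder loss of an alkyne from a 7-oxanorbornadiene to a furan: +11.2 kcal/mol, 60%.

A next step of this step's class has 4 points to allow for around the class's median: eight of ten or more of its steps keep within that; less far the more downhill that next step is.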